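A: The step is `c1(nc(c[c:9]c1OC[CH:5]=[CH2:8])C)C(Nc1nc(C)ccc1)=O>>c1cc(nc(c1)NC(c1c2OC[CH:5][CH2:8][c:9]2cc(C)n1)=O)C`. C9 is a ring carbon that bears neither hydrogen nor substituent. One neighbour of C9 is a ring carbon with a hydrogen; the other carries the oxygen of the allyl group. That oxygen is joined through a methylene group to C5, and C5 is double-bonded to the terminal methylene carbon C8. The ring carbon beyond the oxygen carries the amide group, whose nitrogen bears a second, methylated ring.

B: Which bonds have to change, and does C9 bond to C5 or to C8?

A: As drawn, to C8. C8-C9 forms, and C8-C5 becomes a single bond. In the product, C5 is the radical carbon. The step is a closure of a six-membered ring by an aryl radical on an allyl group.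

B: What is the length of the double bond, and how far apart are C8 and C9 in the transition structure? How long is C8-C5 there?

A: The double bond has C8-C5 of length 1.32 Å at the reactant end of the path. For the new bond the computation finds C8-C9 of length 2.32 Å at the saddle point, beside C8-C5 measuring 1.35 Å at the transition state.

B: And in the closed ring?

A: The computed structure shows C8-C9 measuring 1.51 Å at the path's end, with C8-C5 at 1.49 Å at the path's end.

B: What is the barrier?

A: For the energies, numbers mean gas-phase electronic energy, counted from the minimum on the reactant side. The neural network potential OrbMol v2 provided both energies and geometries. The step has a barrier of 4.8 kcal/mol. A single starting conformer lies behind the barrier.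

B: And the energy of the whole step?

A: The computed value is a -39.8 kcal/mol reaction energy, between the minima at either end. The potential stands in for ωB97M-V with def2-TZVPD.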